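`COC(=O)c1ccc([C:9]2=[C:8](Cl)[C:3](=O)[C:6](=[O:1])[N:5]2C)cc1>>COC(=O)c1ccc(/[C:9]([C:8](Cl)=[C:3]=O)=[N:5]\C)cc1.[C-:6]#[O+:1]`

`C[N:5]1[C:6](=[O:1])[C:3](=O)[C:8](Cl)=[C:9]1c1c(F)c(F)c(F)c(F)c1F>>C/[N:5]=[C:9](\c1c(F)c(F)c(F)c(F)c1F)[C:8](Cl)=[C:3]=O.[C-:6]#[O+:1]`

As drawn, from left to right, either reaction is a loss of carbon monoxide from a pyrrole-2,3-dione to an imidoylketene.

The core is common to the 4-(methoxycarbonyl)phenyl member, drawn first, and the pentafluorophenyl member, drawn second: a five-membered ring of one nitrogen and four carbons. Around that ring, N5 carries a methyl group and is bonded to C6 and C9. C6 is a carbonyl carbon, doubly bonded to O1 and joined to C3, which carries a second carbonyl oxygen. C3 is joined to C8, C8 carries a chlorine atom, and C8 is doubly bonded to C9. In either member two bonds break and none forms: N5-C6 and C6-C3. C6 departs with O1 as carbon monoxide, and C6-O1 rises to a triple bond. The ring is thereby opened to a chain. N5-C9 rises to a double bond, giving an imine with its methyl group on nitrogen; C8-C9 drops to a single bond; C3-C8 rises to a double bond, giving a ketene whose C3 keeps its oxygen and whose C8 keeps its chlorine. The one group that differs stands on C9. In the 4-(methoxycarbonyl)phenyl member it is a benzene ring bearing a methyl ester in the para position; in the pentafluorophenyl member it is a benzene ring with fluorine on all five remaining positions. C9 is itself a reacting atom: no bond to it breaks, its bonds to N5 and C8 change order, and it stands next to N5, an atom of a breaking bond. The products of each member are carbon monoxide and the open-chain imidoylketene carrying that member's group on C9.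

Both media are asked on one set of geometries, optimised in the gas phase; the barriers are told in electronic energy, all of them at B3LYP-D3(BJ)/def2-SVP; gaps of 1.0 kcal/mol or less are left uncalled; a barrier means, for both members, the height above the reactant at its lowest located minimum. In the gas phase the barrier is 50.4 kcal/mol for the 4-(methoxycarbonyl)phenyl member and 48.2 kcal/mol for the pentafluorophenyl member; the gap is 2.2 kcal/mol, and the lower barrier is the pentafluorophenyl member's. The 4-(methoxycarbonyl)phenyl member's barrier stands at 55.6 kcal/mol and the pentafluorophenyl member's at 53.1 kcal/mol in a conductor-like polarizable continuum model of acetonitrile, a gap of 2.5 kcal/mol with the pentafluorophenyl member as the lower. With the change of medium the 4-(methoxycarbonyl)phenyl member's barrier moves by +5.2 kcal/mol and the pentafluorophenyl member's by +4.9 kcal/mol; the pentafluorophenyl member's barrier less the 4-(methoxycarbonyl)phenyl member's makes a gap of -2.2 kcal/mol before the change and of -2.5 kcal/mol after, a move of 0.3 kcal/mol. Taking the counted pairs of the class together, 202 pairs of 139 reactions, the median size of a barrier's move is 5.0 kcal/mol, that of a gap's move 0.7 kcal/mol; 1.6 kcal/mol or less holds for eight of ten gaps; the order that is called in the gas phase, in 139 pairs, stands in the conductor-like model of acetonitrile in 125, is turned round in none and is too close to call in 14; this pair is among those counted. With a further pair of the class in view, take the gap in the gas phase as the estimate of the gap in the conductor-like model of acetonitrile, usually to within 1.6 kcal/mol; a single barrier is another matter: its median move, 5.0 kcal/mol, is at least twice the gap's, 0.7 kcal/mol; these numbers leave aside how near the continuum model comes to the truth. This pair's own move of the gap, 0.3 kcal/mol, lies within the 1.6 kcal/mol of eight in ten; and the order stands: the lower barrier is the pentafluorophenyl member's in the gas phase and in the conductor-like model of acetonitrile.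

How often such an estimate holds was counted on some computed cases of the class; for further cases it may hold less often.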